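The forecaster thought at once of a four-membered ring in which two molecules swap partners. The reactants are `[H]/N=C/ON` and `N=C=O`, and the product is the single molecule `[H]/N=C(\ON)O/C=N/[H]`. With labels the step is `[H]/N=[CH:9]/[O:1]N.N=[C:8]=[O:6]>>[H]/N=[C:8](/[O:6]/[CH:9]=N/[H])[O:1]N`. Reading the drawn structures side by side, O1-C8 forms, C9-O6 forms and C9-O1 breaks. The four reacting atoms, C9, O1, C8 and O6, make up the ring at the saddle point. In the reactant O1 carries an amino group and is bonded to C9, the carbon of an imine unit. In the product O1 keeps its amino group and is bonded to C8, while O6 bridges C8 and C9.

The forecaster reasoned that C8 would be strongly electrophilic because it sits between a nitrogen and an oxygen in a cumulated system. It reasoned that O1 would lean on C8 with its lone pair, so the new bond to C8 should be rather short at the transition state. The forecaster argued that the nitrogen next to O1 would weaken the bond from O1 to C9, and that this bond should be stretched but not gone. The forecaster judged that C9 could lean on the lone pair of its own imine nitrogen as O1 loosens, which should keep the ring from ionising. With bonds pictured as partly made and partly broken, the forecaster concluded that the transition state would be neither reactant-like nor product-like. On the energy, the forecaster reasoned that a tight ring with poor orbital overlap would be costly, and that the isocyanate would have to bend out of linearity. It expected a barrier above those of ordinary additions to isocyanates but below a bond homolysis.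

The saddle point and the energies are the RGD1 data set's: electronic energies at B3LYP-D3/TZVP in the gas phase, each side as the set optimised it, each molecule on its own. The set assigned the saddle point to this reaction with a trained classifier and reports no path followed from it at a DFT level. Bond orders (Wiberg, IAO basis) and IAO charges are ours, at B3LYP-D3(BJ)/def2-SVP on the set's geometries.

The ring comes first. The calculation gives O1-C8 at 1.59 Å and C9-O6 at 1.82 Å and C9-O1 at 1.76 Å at the transition state. For the two new bonds, the bond order of C9-O6 at the transition state, 0.43, is smaller than that of O1-C8, 0.63. The bond that breaks shows a C9-O1 bond order of 0.48 at the transition state, and the carbon-oxygen bond of the isocyanate unit shows a C8-O6 bond order of 1.32. On how far each bond has changed: O1-C8 has made 62% of its change in bond order, C9-O6 has made 41% of its change in bond order, and C9-O1 has made 57% of its change in bond order. As an overall figure, on average the three forming and breaking bonds stand at 53% of their change in bond order. The charges around the ring are worth a look as well. The calculation puts a charge of 0.51 e on C8 and a charge of -0.43 e on O6. On the other pair it finds a charge of 0.25 e on C9 and a charge of -0.23 e on O1.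

Now the energies. The calculation gives a barrier above the separate reactants that comes to 51.4 kcal/mol. The two sides are separated by a reaction energy of 2.5 kcal/mol. For the back reaction it gives a 48.9 kcal/mol reverse barrier above the product.

That leaves the verdicts, item by item. On the new bond to the isocyanate carbon: the blind forecast of 1.75 Å for O1-C8 at the transition state is 0.16 Å longer than the calculated value. On the bond that breaks: the forecast of 1.85 Å for C9-O1 is 0.09 Å longer than the calculated value and counts as a hit. On the look of the saddle point: the blind forecast that the transition state would be central holds: the saddle point is central. On the height of the climb: the blind forecast of 36.0 kcal/mol for the barrier lies 15.4 kcal/mol under the calculated value.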